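`O=[C:4]=[CH:9]F.C1[CH:6]=[CH:3]1`

Notes to self on one reaction with four members. Two bonds have to form, C9-C3 and C4-C6. Nothing breaks as drawn: C9-C4 drops to a single bond, and C6-C3 drops to a single bond. The fluoro member is a good drawing to keep in mind: `O=[C:4]=[CH:9]F.C1[CH:6]=[CH:3]1>>O=[C:4]1[C@H:9](F)[C@H:3]2C[C@@H:6]12`. Its product `O=[C:4]1[C@H:9](F)[C@H:3]2C[C@@H:6]12` holds a four-membered ring fused to a three-membered ring, with the ketone oxygen kept. Going round the new ring, the atoms run C4, C9, C3, C6 and back to C4. C3 and C6 stay joined to each other and to the methylene carbon of the small ring.

Only the group on C9 changes. The small-ring partner `[CH:3]1=[CH:6]C1` is the same in every member, and C3 and C6 carry nothing but hydrogen and that shared methylene carbon. The varied group sits directly on a reacting carbon: C9 bears it along with one hydrogen, and C9 is bonded to C4 on both sides of the reaction. As drawn, the members fall into two groups. Three put a halogen atom on C9: fluoro in `O=C=CF`, chloro in `O=C=CCl`, bromo in `O=C=CBr`. The methylthio member, `CSC=C=O`, puts a sulfur atom there, and that sulfur carries a methyl group.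

What is open: how high is the climb for each group, and which other quantity changes along with it from member to member?

Convention for everything below: unless something else is named, an energy here is an electronic energy at ωB97M-V/def2-TZVP on geometries from B3LYP-D3(BJ)/def2-SVP in the gas phase, and a barrier is counted from the separated molecules. Putting each group on C9 through the calculation, in rising order of the barrier in electronic energy above the separated molecules at ωB97M-V/def2-TZVP//B3LYP-D3(BJ)/def2-SVP in the gas phase: the fluoro member, 8.6 kcal/mol; the chloro member, 14.0 kcal/mol; the bromo member, 15.7 kcal/mol; the methylthio member, 18.4 kcal/mol. The spread over the series amounts to a range of 9.8 kcal/mol between the lowest and the highest value of the barrier in electronic energy above the separated molecules at ωB97M-V/def2-TZVP//B3LYP-D3(BJ)/def2-SVP in the gas phase in the series.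

Now the distance between C9 and C3 at the saddle point. In rising order of the length of C9-C3 at the transition state: the fluoro member, 2.64 Å; the bromo member, 2.70 Å, and the chloro member, 2.70 Å, about the same; the methylthio member, 2.80 Å. Does the C9-C3 distance at the transition state go along with the barrier?

Among the four members, in every pair that differs in both, the lower barrier in electronic energy above the separated molecules at ωB97M-V/def2-TZVP//B3LYP-D3(BJ)/def2-SVP in the gas phase goes with the shorter C9-C3 distance at the transition state; in one further pair the barrier differs though that distance does not.

Now the other new bond, C4-C6. In rising order of the length of C4-C6 at the transition state: the bromo member, 1.87 Å, and the chloro member, 1.89 Å, about the same; the methylthio member, 1.95 Å, and the fluoro member, 1.97 Å, about the same. Does the C4-C6 distance at the transition state go along with the barrier?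

Among the four members, in two of the four pairs that differ in both, the lower barrier in electronic energy above the separated molecules at ωB97M-V/def2-TZVP//B3LYP-D3(BJ)/def2-SVP in the gas phase goes with the shorter C4-C6 distance at the transition state, in the other two with the longer: the two do not go one way together; in two further pairs the barrier differs though that distance does not.

Now the reaction energies. In rising order of the reaction energy in electronic energy between the separate, relaxed molecules of the two sides at ωB97M-V/def2-TZVP//B3LYP-D3(BJ)/def2-SVP in the gas phase: the fluoro member, -67.8 kcal/mol; the chloro member, -60.9 kcal/mol; the bromo member, -59.6 kcal/mol; the methylthio member, -53.6 kcal/mol. Does the reaction energy go along with the barrier here?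

Among the four members, the reaction energy between the separate, relaxed molecules of the two sides rises with the barrier in electronic energy above the separated molecules at ωB97M-V/def2-TZVP//B3LYP-D3(BJ)/def2-SVP in the gas phase.

Next, the two new bonds themselves, member by member. A note on the bookkeeping: bond orders are Wiberg bond orders in the IAO basis, at B3LYP-D3(BJ)/def2-SVP. Where on the path does the saddle point sit? In the calculation, the transition state is early in all four members. How far have the two forming bonds come there? The two forming bonds have made 27% of their change in bond order on average at the transition state of the fluoro member, and the two forming bonds have made 27% of their change in bond order on average at the transition state of the methylthio member. For the remaining two halogen cases, the two forming bonds have made 30% of their change in bond order on average at the transition state of the chloro member, and the two forming bonds have made 32% of their change in bond order on average at the transition state of the bromo member.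

Which of the two new bonds has come further? C4-C6 is further along than C9-C3 at the transition state of the fluoro member, and C4-C6 is further along than C9-C3 at the transition state of the methylthio member. The chloro and bromo cases get the same question: C4-C6 is further along than C9-C3 at the transition state of the chloro member, and C4-C6 is further along than C9-C3 at the transition state of the bromo member.

How evenly do the bonds change overall? The saddle points carry a synchronicity of 0.63 at the transition state of the fluoro member and a synchronicity of 0.53 at the transition state of the methylthio member. The other two carry a synchronicity of 0.59 at the transition state of the chloro member and a synchronicity of 0.58 at the transition state of the bromo member.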